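The groups around the reacting atoms can be read off the drawing `c1(n(CC(C)C)c2ccc(cc2[c:5](c1C)[O-:1])C(C)(C)C)=O.[CH3:8][Cl:2]>>c12[c:5](c(C)c(n(c2ccc(C(C)(C)C)c1)CC(C)C)=O)[O:1][CH3:8].[Cl-:2]`. On the left, O1 carries the negative charge and sits on the ring carbon C5. One neighbour of C5 bears a methyl group, and the other is a carbon of the fused benzene ring. The ring that holds C5 also contains a carbonyl group and a nitrogen bearing an isobutyl group, while a tert-butyl group sits on the benzene ring. C8 is a methyl carbon that carries Cl2 besides its three hydrogens. O1-C8 forms and C8-Cl2 breaks, which leaves chloride as the second product.

In kind, the step is a displacement of halide from an alkyl halide by an aryloxide.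

The forecaster pictured O1 attacking C8 opposite the leaving chloride. It reasoned that the charge on O1 would spread through C5 and the ring into the ring carbonyl. The forecaster concluded that O1 would be a weaker nucleophile than a simple aryloxide. O1 would also have to localise charge partly in order to attack. The forecaster judged that the distant alkyl groups would hardly matter. Chloride should be only a moderate leaving group, with a moderate driving force for the step. The forecaster reasoned that the attraction between the ion and chloromethane would do nothing to lower the barrier. The forecaster expected a stabilised nucleophile and a moderate driving force to give a clearly stretched C8-Cl2 bond at the transition state, and it expected O1-C8 to remain well above its final length.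

The reactant side shows a C8-Cl2 distance of 1.80 Å at the reactant end. The optimised saddle point shows lengths of 1.95 Å for O1-C8 and 2.30 Å for C8-Cl2 in the transition state, with an angle O1-C8-Cl2 of 177° in the transition state. The blind guess of 1.96 Å for O1-C8 at the transition state is 0.01 Å longer than the calculated value. On the breaking bond, the forecast of 2.18 Å for C8-Cl2 is 0.12 Å shorter than the calculated value. The product side shows O1-C8 of length 1.44 Å at the product end.

The charges and the Wiberg bond orders stem from GFN2-xTB. The saddle point carries O1-C8 with a bond order of 0.41 at the transition state, C8-Cl2 with a bond order of 0.45 and C5-O1 with a bond order of 1.30. Which partner gives up electrons? The substrate has given up charge at the transition state, and the chloromethane has taken up charge at the transition state.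

How high is the step?

The neural network potential OrbMol v2 provided both geometries and energies. Numbers mean gas-phase free energy (298 K, 1 atm, Grimme's treatment of low modes), measured from the two partners' complex, unless noted. This step has a barrier of 20.8 kcal/mol. The blind forecast of 21.0 kcal/mol for the barrier lies 0.2 kcal/mol over the calculated value. The path was followed from one starting conformer. The potential aims to copy ωB97M-V with def2-TZVPD.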